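A: Take `C[C@@H:2]1[C:9](c2ccoc2)=[CH:1][CH2:3][S:8]1(=O)=O>>C/[CH:2]=[C:9](/c1ccoc1)[CH:1]=[CH2:3].O=[S:8]=O`: C2-S8 and C3-S8 have to break, and these are the two bonds that tie S8 into the ring.

B: And the carbon skeleton? Does a new bond have to form between atoms that start apart?

A: None does. The ring as drawn has five atoms, S8, C2, C9, C1 and C3. The links C2-C9, C9-C1 and C1-C3 are already in place, so the chain of four carbons stays whole.

B: Then what changes along that chain?

A: C2-C9 rises to a double bond. C1-C3 rises to a double bond. C9-C1 drops to a single bond.

B: Draw it with arrows for me.

A: The pair of C2-S8 moves into C2-C9, the pi pair of C9-C1 moves into C1-C3, and the pair of C3-S8 moves onto S8.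

B: What leaves, and what remains?

A: S8 leaves with its two oxygens as sulfur dioxide, `O=S=O`, and the four carbons remain as the diene `C=C/C(=C\C)c1ccoc1`.

B: Where do the substituents end up?

A: The methyl group stays on C2 and the furan ring stays on C9. C3, a methylene carbon of the ring, ends as the terminal methylene of the diene.

B: And the stereocentre at C2?

A: C2 is a stereocentre in `C[C@@H:2]1[C:9](c2ccoc2)=[CH:1][CH2:3][S:8]1(=O)=O` as drawn and an alkene carbon in the diene, where the methyl group stands cis to C1 across C2-C9.

B: How high is the step?

A: Energies are electronic, at B3LYP-D3(BJ)/def2-SVP; the barrier is counted from the minimum at the reactant end of the path; each number in a solvent rests on single points at the gas-phase geometries and is set against the gas phase; 0.5 kcal/mol or less counts as about the same. The calculation gives this loss of sulfur dioxide a barrier of 23.5 kcal/mol in the gas phase.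

B: The conductor-like model raises the barrier by 0.7 kcal/mol in acetonitrile and raises it by 0.5 kcal/mol in toluene: the second counts as about the same as in the gas phase.

A: SMD raises the barrier by 0.9 kcal/mol in acetonitrile and raises it by 0.5 kcal/mol in toluene: the second counts as about the same as in the gas phase.

B: For each solvent the two continuum models, the conductor-like one and SMD, give barriers within 0.5 kcal/mol of each other.

A: The charges are IAO charges. The labelled atoms are C1, C2, C3, C9 and S8 of the ring as drawn, and at them C2-S8 and C3-S8 break, C2-C9 and C1-C3 each rise to a double bond, and C9-C1 drops to a single bond.

B: At the transition state the labelled atoms bear 0.64 e less charge, signs aside, than at the reactant end of the path. In every 100 steps computed alike whose labelled atoms bear over 0.10 e less charge, signs aside, at the transition state, acetonitrile in the conductor-like model lowers the barrier in 31, raises it in 33 and leaves it about the same in 36: this step belongs to the 33 with the higher barrier; in SMD acetonitrile raises this step's barrier. On the same geometries the more reliable ωB97M-V/def2-TZVP gives this step a gas-phase barrier of 38.4 kcal/mol.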